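Let me read the drawing. I take the hydrogen member as drawn: `O=c1o[c:1](C(F)(F)F)[cH:9][cH:4][cH:2]1.[CH:8]#[CH:5]>>O=C1O[C@@:1]2(C(F)(F)F)[CH:9]=[CH:4][C@@H:2]1[CH:8]=[CH:5]2`. The six-membered ring holds a carbonyl carbon and a ring oxygen. C1 sits on that oxygen and carries the trifluoromethyl group. C2 sits next to the carbonyl carbon and carries a hydrogen. The two ends of the triple bond are C8 and C5, and each has a hydrogen.

C2-C8 forms. C1-C5 forms. C4-C9 rises to a double bond, C2-C4 and C9-C1 each drop to a single bond, and C5-C8 drops from a triple to a double bond.

Now the second reaction. The ring stays as it was, and the partner becomes `[CH:8]#[C:5]C`. That is the one change: the hydrogen on C5 is replaced by a methyl group. I note where it stands. C5 gains a bond, C1-C5, which makes the group a substituent directly on a reacting atom. C8 keeps its hydrogen.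

I have four questions. How high is each barrier? How far has each new bond come at the transition state? Where does charge sit on the reacting carbons? Where does each reaction end?

I start with the barrier. Here the level is ωB97M-V/def2-TZVP//B3LYP-D3(BJ)/def2-SVP in the gas phase, energies are told in electronic energy and a barrier is measured from the separated molecules, save where something else is named. From the hydrogen member to the methyl member the barrier in electronic energy above the separated molecules at ωB97M-V/def2-TZVP//B3LYP-D3(BJ)/def2-SVP in the gas phase goes up by 2.8 kcal/mol, from 21.7 kcal/mol to 24.5 kcal/mol.

I move on to the transition states. Bond orders are Wiberg bond orders in the IAO basis and charges are IAO charges, at B3LYP-D3(BJ)/def2-SVP. The transition state is early in both members.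

The methyl group stands at one end of C1-C5. I take that bond, then C2-C8. At the transition state of the hydrogen member, C1-C5 and C2-C8 are about equally far along. Now I set both members side by side. The two members are about the same in the mean share of their change in bond order that the two forming bonds have made and the charge on C2, all at the transition state.

Next I go to the atom that carries the change. The charge on C5 at the transition state of the methyl member, -0.01 e, is more positive than that at the transition state of the hydrogen member, -0.19 e. I cross the triple bond to its other end. The charge on C8 at the transition state of the methyl member, -0.21 e, is more negative than that at the transition state of the hydrogen member, -0.17 e.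

Then I look at the ring carbon that meets C5. The hydrogen member has C1 with a charge of 0.17 e at the transition state of the hydrogen member, and the methyl member has C1 with a charge of 0.15 e at the transition state of the methyl member.

How evenly do the two new bonds change? The hydrogen member shows a synchronicity of 0.96 at the transition state of the hydrogen member, and the methyl member shows a synchronicity of 0.91 at the transition state of the methyl member.

I follow the step to its end, the bridged product. The reaction energy in electronic energy between the separate, relaxed molecules of the two sides at ωB97M-V/def2-TZVP//B3LYP-D3(BJ)/def2-SVP in the gas phase for the methyl member, -40.1 kcal/mol, is higher than that for the hydrogen member, -42.3 kcal/mol.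

I close on the two barriers again: the barrier in electronic energy above the separated molecules at B3LYP-D3(BJ)/def2-SVP in the gas phase for the methyl member, 19.3 kcal/mol, is higher than that for the hydrogen member, 17.8 kcal/mol.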